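`C[C:6]1=[C:5](C)[N:2]1[CH:7]=O`

A: The atoms in which the bonds change make a ring of three: N2, C5 and C7. In the reactant `C[C:6]1=[C:5](C)[N:2]1[CH:7]=O` the formyl carbon C7 hangs on N2, and N2 sits in a three-membered ring with C5 and C6, each of which carries a methyl group.

B: And the product?

A: It is `C[C:6]1=[N:2][C:5]1(C)[CH:7]=O`. The formyl group now stands on C5, beside the methyl group that was already there. The new bond C5-C7 forms. The old bond N2-C7 breaks.

B: The small ring itself survives, then. What happens to its double bond?

A: It moves. C5-C6 drops to a single bond. N2-C6 rises to a double bond.

B: So C7 slides from one ring atom to its neighbour. My questions are these. How high is the barrier? Where on the path does the transition state lie? And do the bond changes come in one stage or in several?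

A: Two conventions, so that the numbers can be read. On energies, barriers are counted from the minimum at the reactant end of the path; unless something else is named they are given in electronic energy, in the gas phase, at B3LYP-D3(BJ)/def2-SVP. On the bonds, bond orders are Wiberg bond orders in the IAO basis and charges are IAO charges.

B: Fine. Start near the reactant end. How distant is C7 from C5 there, and what hold does N2 still have on it?

A: The calculation gives this station: 25% into the stretch of the path in which the bonds change, the electronic energy at B3LYP-D3(BJ)/def2-SVP in the gas phase stands at 23.2 kcal/mol above the minimum at the reactant end of the path; C5-C7 is 2.55 Å long (bond order 0.06), N2-C7 is 1.41 Å long (1.08).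

B: Now the top. Where does it come?

A: According to the calculation, the transition state comes at 65% of the stretch of the path in which the bonds change.

B: And what do the two bonds to C7 look like at that place?

A: There the migrating carbon is held from both sides: 65% into the stretch of the path in which the bonds change, the electronic energy at B3LYP-D3(BJ)/def2-SVP in the gas phase stands at 35.1 kcal/mol above the minimum at the reactant end of the path; C5-C7 is 1.90 Å long (bond order 0.48), N2-C7 is 1.58 Å long (0.75).

B: How is that saddle point classed by bond progress?

A: In the calculation, judged by how far the bond changes have come, the transition state is central.

B: Give me the halfway marks of the two bonds to C7.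

A: The calculation finds that C5-C7 reaches half of its change at 66% of the stretch of the path in which the bonds change, and that N2-C7 reaches half of its change at 72% of that stretch.

B: And the number of stages?

A: On that, along the path the bonds change in one stage.

B: Then the barrier itself, stated properly.

A: The geometry level yields a 35.1 kcal/mol barrier in electronic energy above the minimum at the reactant end of the path at B3LYP-D3(BJ)/def2-SVP in the gas phase.

B: Is there a second opinion on the same geometries?

A: Yes, a single-point energy yields a 34.5 kcal/mol barrier in electronic energy above the minimum at the reactant end of the path at ωB97M-V/def2-TZVP//B3LYP-D3(BJ)/def2-SVP in the gas phase.

B: That leaves the product end. What distance has N2 put between itself and C7, and where does the energy stand?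

A: At the close of the stretch the calculation shows the formyl group on its new carbon: 100% into the stretch of the path in which the bonds change, the electronic energy at B3LYP-D3(BJ)/def2-SVP in the gas phase stands at 1.3 kcal/mol above the minimum at the reactant end of the path; C5-C7 is 1.52 Å long (bond order 0.99), N2-C7 is 2.13 Å long (0.13).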